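Look at this step with me: `Fc1ccccc1[C:7]([O:8][CH2:1][C:4]#[CH:2])=[CH2:5]>>Fc1ccccc1[C:7](=[O:8])[CH2:5][CH:2]=[C:4]=[CH2:1]`. The forecaster thought that the electrons would simply run round the six atoms C5, C7, O8, C1, C4 and C2, and it reasoned that no charged intermediate would be needed. The step drawn here, read from left to right, is a propargyl Claisen-type [3,3]-sigmatropic rearrangement to an allene. Now read the drawing for yourself. O8 joins C7 to the methylene carbon C1, and C1 carries the alkyne carbons C4 and C2. C7 also bears the fluorophenyl ring and the methylene end C5. So you can see what has to happen: C5-C2 forms, O8-C1 breaks, C7-O8 rises to a double bond, C5-C7 drops to a single bond, C4-C2 drops to a double bond and C1-C4 rises to a double bond.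

What would set the barrier? The forecaster reasoned that the main cost should lie in bending the linear alkyne unit and aligning the two ends. It reasoned too that the sp carbon would have to rehybridise and that the ether chain would have to fold into a loop. The forecaster concluded that these costs would fix the barrier.

And the saddle point? The forecaster expected O8-C1 to be stretched beyond its normal length but still clearly unbroken. It reasoned that C5-C2 should be the longer partial bond, since bond formation at an sp carbon should trail. The forecaster assumed that both partial bonds would stand about midway in their change, and it concluded that the transition state would be central.

Now you can turn to the calculation, and you start with the energy. What follows is electronic energy with zero-point energy at ωB97M-V/def2-TZVP on geometries from B3LYP-D3(BJ)/def2-SVP in the gas phase wherever nothing else is named, with each barrier counted from the reactant at its lowest located minimum. For the climb out of `C#CCOC(=C)c1ccccc1F`, the calculation finds a 27.3 kcal/mol barrier in electronic energy with zero-point energy above the reactant at its lowest located minimum at ωB97M-V/def2-TZVP//B3LYP-D3(BJ)/def2-SVP in the gas phase. The blind forecast of 29.0 kcal/mol for the barrier in electronic energy with zero-point energy above the reactant at its lowest located minimum at ωB97M-V/def2-TZVP//B3LYP-D3(BJ)/def2-SVP in the gas phase was 1.7 kcal/mol too high, which counts as a hit. Going on to `C=C=CCC(=O)c1ccccc1F`, you meet a reaction energy in electronic energy with zero-point energy between the separate, relaxed molecules of the two sides at ωB97M-V/def2-TZVP//B3LYP-D3(BJ)/def2-SVP in the gas phase that comes to -26.3 kcal/mol. Is there a stop along the way? The path runs in one stage.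

What about the geometry? Take the breaking bond, which starts the path with O8-C1 measuring 1.43 Å at the reactant end of the path and reaches O8-C1 measuring 1.67 Å at the transition state. The forecast of 1.92 Å for O8-C1 was 0.25 Å too long. Look next at the far end of the path for the forming bond, which shows C5-C2 measuring 1.52 Å at the product end of the path. Back at the saddle point, the optimised structure has C5-C2 measuring 2.07 Å at the transition state. The forecast of 2.25 Å for C5-C2 was 0.18 Å too long.

How far have the bonds come? The bond orders are of Wiberg's kind, in the IAO basis and the charges are IAO charges, at B3LYP-D3(BJ)/def2-SVP. The two bonds that change as drawn stand at a C5-C2 bond order of 0.41 at the transition state and an O8-C1 bond order of 0.64. Around the ring you find a C7-O8 bond order of 1.24, a C1-C4 bond order of 1.28 and a C5-C7 bond order of 1.44. The alkyne link shows a C4-C2 bond order of 2.41. C5-C2 has made 41% of its change in bond order, and O8-C1 has made 32% of its change in bond order. By this measure, the guess that bond formation would trail does not hold. The two forming and breaking bonds have made 37% of their change in bond order on average, with a synchronicity of 0.88 at the transition state. So where on the path does the saddle point lie? The blind forecast that the transition state would be central does not hold: the transition state is early.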